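The groups at the reacting atoms can be read from the drawing: `COC(=O)c1ccc([C:5]#[N+:3][CH-:2][C:8](C(F)(F)F)=[O:6])cc1>>COC(=O)c1ccc(-[c:5]2[n:3][cH:2][c:8](C(F)(F)F)[o:6]2)cc1`. The step drawn here, read from left to right, is a ring closure of a C-acyl nitrile ylide to an oxazole. C5 carries a benzene ring, and that ring bears a methyl ester group para to C5. C5 is joined to N3 by a triple bond, and N3 carries the formal positive charge. N3 is singly bonded to C2, which carries one hydrogen and the formal negative charge. C2 is bonded to C8, the carbonyl carbon, which bears the trifluoromethyl group and is double-bonded to O6. These five atoms form an open chain, with C5 at one end and O6 at the other. The one bond that forms is C5-O6, and it joins the two ends of the chain. C8-O6 drops to a single bond, and C2-C8 rises to a double bond. C5-N3, drawn triple in the reactant, is drawn as a ring bond in the product. Both formal charges are absent from the product. The new ring is an oxazole of five atoms: C5 bears the benzene ring and lies between N3 and O6, C8 bears the trifluoromethyl group beside O6, and C2 bears its hydrogen. Gas phase, electronic energies, barriers from the reactant at its lowest located minimum; the geometries come from B3LYP-D3(BJ)/def2-SVP. This step's barrier is 1.4 kcal/mol at B3LYP-D3(BJ)/def2-SVP and 1.8 kcal/mol at B3LYP-D3(BJ)/def2-TZVP: it moves by +0.4 kcal/mol. In its class 53 steps are computed alike, median move +0.3 kcal/mol; the middle eight tenths reach from -0.2 kcal/mol to +0.7 kcal/mol: this step lies inside that span. The class's median move, +0.3 kcal/mol, is slight, and the allowance is what counts; take what B3LYP-D3(BJ)/def2-SVP gives for the barrier of a next step computed alike, add the class's median, and the result estimates the B3LYP-D3(BJ)/def2-TZVP barrier within an allowance of 0.5 kcal/mol: in the class itself that held for eight of ten or more of the steps. The bare distance between this step's two barriers is 0.4 kcal/mol; the sum comes to 1.7 kcal/mol with the median, 0.1 kcal/mol away: within the allowance. None of the 53 steps counted is this step.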